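`O=c1o[cH:6][cH:3][cH:4][cH:8]1.COB(OC)/[CH:2]=[CH:5]/C>>COB(OC)[C@@H:2]1[C@H:8]2C(=O)O[C@H:6]([CH:3]=[CH:4]2)[C@H:5]1C`

`O=c1o[cH:6][cH:3][cH:4][cH:8]1.C/[CH:2]=[CH:5]/C>>C[C@@H:2]1[C@H:8]2C(=O)O[C@H:6]([CH:3]=[CH:4]2)[C@H:5]1C`

As drawn, from left to right, either reaction is a Diels-Alder reaction of a 2-pyrone with an alkene.

The dimethoxyboryl member and the methyl member share one diene, the pyrone, an unsaturated six-membered lactone whose ring holds one oxygen and five carbons. In that ring the carbonyl carbon stands between the ring oxygen and C8, C6 is bonded to the ring oxygen, and the chain C8, C4, C3, C6 carries the two drawn double bonds, C8-C4 and C3-C6. Both alkenes have a trans double bond, C2-C5, with a methyl group on C5. In both reactions two bonds form, C8-C2 and C6-C5, and no bond breaks. C2-C5, C8-C4 and C3-C6 each drop to a single bond, and C4-C3 rises to a double bond. The one group that is changed sits on C2, an atom that gains a bond: in the dimethoxyboryl member C2 carries a boron atom with two methoxy groups, and in the methyl member it carries a methyl group. Each product is a bridged bicyclic lactone. Its carbocycle runs through C8, C2, C5, C6, C3 and C4, and the carbonyl carbon and ring oxygen of the pyrone span C8 and C6 as a bridge. The changed group remains on C2, the neighbour of the methyl-bearing C5.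

For either member a barrier is the height above the separated molecules; the numbers compared are electronic energies in the gas phase; which barrier is the lower is said only for gaps over 1.0 kcal/mol; one set of geometries, from B3LYP-D3(BJ)/def2-SVP, serves both levels.

The dimethoxyboryl member comes to a barrier of 17.3 kcal/mol at M06-2X/def2-TZVP, the methyl member to one of 21.3 kcal/mol; the dimethoxyboryl member's is the lower by 4.0 kcal/mol.

At ωB97M-V/def2-TZVP the barrier is 17.1 kcal/mol for the dimethoxyboryl member and 21.8 kcal/mol for the methyl member; the gap is 4.7 kcal/mol, and the lower barrier is the dimethoxyboryl member's.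

Going from M06-2X/def2-TZVP to ωB97M-V/def2-TZVP, the barrier of the dimethoxyboryl member moves by -0.2 kcal/mol, that of the methyl member by +0.5 kcal/mol; with its sign, as the methyl member's barrier less the dimethoxyboryl member's, the gap reads +4.0 kcal/mol and then +4.7 kcal/mol: a move of 0.7 kcal/mol.

Across 178 counted pairs of 125 reactions in this class, the sizes of the moves have these medians: 0.3 kcal/mol for a barrier, 0.2 kcal/mol for a gap; for eight of ten gaps the move is 0.4 kcal/mol or less; counted over the 123 pairs whose gap is called at M06-2X/def2-TZVP: the same order at ωB97M-V/def2-TZVP in 121, the other order in none, too close to call in 2; the count takes in this pair too.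

For a further pair of this class, the gap at M06-2X/def2-TZVP carries over to ωB97M-V/def2-TZVP as it is, within 0.4 kcal/mol in eight cases of ten; against a gap's 0.2 kcal/mol, a barrier's own median move is 0.3 kcal/mol: more, but not twice as much; none of these numbers says how accurate either level is.

This pair's gap moves by 0.7 kcal/mol, beyond the allowance of 0.4 kcal/mol; the order of the two holds, with the dimethoxyboryl member the lower at M06-2X/def2-TZVP as at ωB97M-V/def2-TZVP.

How often such an estimate holds was counted on some computed cases of the class; for further cases it may hold less often.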